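`CO[C:8]1=[C:2](Cl)[C:4](=[O:3])[C:6](=[O:9])[O:7]1>>CO[C:8]([C:2](Cl)=[C:4]=[O:3])=[O:7].[C-:6]#[O+:9]`

`CC(=O)c1ccc([C:8]2=[C:2](Cl)[C:4](=[O:3])[C:6](=[O:9])[O:7]2)cc1>>CC(=O)c1ccc([C:8]([C:2](Cl)=[C:4]=[O:3])=[O:7])cc1.[C-:6]#[O+:9]`

As drawn, from left to right, either reaction is a loss of carbon monoxide from a furan-2,3-dione to an alpha-oxoketene.

In both reactions the same ring opens and the same small molecule leaves. Each reactant contains a five-membered ring of four carbons and one oxygen, with two neighbouring carbonyl groups. The ring runs through C8, C2, C4, C6 and O7: C8 and C2 share the ring double bond, C2 carries a chlorine, C4 carries the carbonyl oxygen O3, C6 carries the carbonyl oxygen O9, and O7 closes the ring back to C8. Two bonds break, O7-C6 and C6-C4, and no bond between separate atoms forms as drawn. C6 departs with O9 as carbon monoxide, the other product of both reactions. In the open chain, C2-C8 drops to a single bond, O7-C8 rises to a double bond, and C4-C2 rises to a double bond, while in the carbon monoxide C6-O9 rises to a triple bond; C2, C4 and O3 make up the ketene unit, and C2 keeps its chlorine. The two members differ in one group, the substituent on C8. In the methoxy member this is a methoxy group, attached to C8 through its oxygen; in the 4-acetylphenyl member it is a benzene ring attached to C8 through a ring carbon, with an acetyl group at the para position. C8 belongs to neither broken bond, and it is bonded to C2 and O7, whose bonds to it change order. C8 ends as a carbonyl carbon: of a methyl ester in the methoxy member, of an aryl ketone in the 4-acetylphenyl member.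

One set of geometries, from the gas phase, serves both media; gaps of 1.0 kcal/mol or less are left uncalled; the barriers are told in electronic energy, all of them at B3LYP-D3(BJ)/def2-SVP; either member's barrier starts from the reactant at its lowest located minimum. The barriers in the gas phase are 20.2 kcal/mol for the methoxy member and 35.0 kcal/mol for the 4-acetylphenyl member; the methoxy member's is the lower by 14.8 kcal/mol. In a conductor-like polarizable continuum model of toluene the barrier is 22.4 kcal/mol for the methoxy member and 36.5 kcal/mol for the 4-acetylphenyl member; between the two lies a gap of 14.1 kcal/mol, the methoxy member being the lower. The change from the gas phase to the conductor-like model of toluene moves the methoxy member's barrier by +2.2 kcal/mol and the 4-acetylphenyl member's by +1.5 kcal/mol: the gap (the 4-acetylphenyl member's barrier less the methoxy member's) goes from +14.8 kcal/mol to +14.1 kcal/mol and so moves by 0.7 kcal/mol. Among 345 counted pairs that 238 reactions of the class form, by size, the median move is 1.6 kcal/mol for a barrier and 0.2 kcal/mol for a gap, and eight gaps of ten move by 0.5 kcal/mol or less; where the gap is called in the gas phase, in 196 pairs, the order holds in the conductor-like model of toluene in 185, turns in none and is too close to call in 11; the count holds this pair too. With a further pair of the class in view, the gap in the conductor-like model of toluene is usually found within 0.5 kcal/mol of the gap in the gas phase; a barrier by itself moves by 1.6 kcal/mol in the median, at least twice as far as a gap (0.2 kcal/mol); the 0.5 kcal/mol comes from the spread of the gaps' moves and holds nothing of the error of the continuum model. The gap of this pair moves by 0.7 kcal/mol, which lies beyond the 0.5 kcal/mol of eight in ten; and the order stands: the lower barrier is the methoxy member's in the gas phase and in the conductor-like model of toluene.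

How often such an estimate holds was counted on some computed cases of the class; for further cases it may hold less often.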